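`COC[C:5]1=[CH:7][CH2:6][N:2]=[N:9][C@H:4]1C`

Notes to self, starting from the drawing. C5 carries a methoxymethyl group, and C4, its neighbour in the ring, carries a methyl group. C7 bears one hydrogen and C6 is a methylene. The six-membered ring holds one carbon-carbon double bond, between C5 and C7, and one nitrogen-nitrogen double bond, between N2 and N9.

As drawn: `COC[C:5]1=[CH:7][CH2:6][N:2]=[N:9][C@H:4]1C>>COC/[C:5]([CH:7]=[CH2:6])=[CH:4]\C.[N:2]#[N:9]`.

As drawn, from left to right, this step is a retro-Diels-Alder loss of dinitrogen from a 3,6-dihydropyridazine to a diene.

Reading the drawing, C6-N2 breaks and C4-N9 breaks. C6-C7 rises to a double bond, C5-C4 rises to a double bond, and C7-C5 drops to a single bond. N2 and N9 leave as dinitrogen.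

The forecaster pictured the electrons moving around the ring in one cyclic shift. It reasoned that the two carbon-nitrogen bonds beside the azo unit would be relatively weak. The forecaster expected the methyl group on C4 to weaken C4-N9 by stabilising allylic character at that carbon. The barrier should then sit below that of a stepwise biradical cleavage. For the overall energy, the forecaster reasoned that the strong triple bond of dinitrogen would make the step strongly exothermic. It also expected the new carbon-carbon pi bond and the conjugation of the diene to add to that.

For the energies, energies are given in electronic energy at ωB97M-V/def2-TZVP//B3LYP-D3(BJ)/def2-SVP in the gas phase, unless something else is named, and a barrier is counted from the reactant at its lowest located minimum. The climb to the saddle point comes out as a barrier in electronic energy above the reactant at its lowest located minimum at ωB97M-V/def2-TZVP//B3LYP-D3(BJ)/def2-SVP in the gas phase that comes to 11.9 kcal/mol. The blind forecast of 28.0 kcal/mol for the barrier in electronic energy above the reactant at its lowest located minimum at ωB97M-V/def2-TZVP//B3LYP-D3(BJ)/def2-SVP in the gas phase lies 16.1 kcal/mol over the calculated value.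

Now the same structures under other levels. With the saddle point and the minima on both sides kept as optimised at B3LYP-D3(BJ)/def2-SVP, the barrier in electronic energy above the reactant at its lowest located minimum in the gas phase comes to 8.4 kcal/mol at B3LYP-D3(BJ)/def2-SVP, 7.0 kcal/mol at B3LYP-D3(BJ)/def2-TZVP, 10.7 kcal/mol at M06-2X/6-311+G(d,p), 13.9 kcal/mol at ωB97X-D/def2-SVP and 11.9 kcal/mol at ωB97M-V/def2-TZVP. Each of these can be held against the level of the geometry. In electronic energy in the gas phase, the change from B3LYP-D3(BJ)/def2-SVP to B3LYP-D3(BJ)/def2-TZVP//B3LYP-D3(BJ)/def2-SVP lowers the barrier, counted from the reactant at its lowest located minimum, by 1.4 kcal/mol. Next, in electronic energy in the gas phase, the change from B3LYP-D3(BJ)/def2-SVP to M06-2X/6-311+G(d,p)//B3LYP-D3(BJ)/def2-SVP raises the barrier, counted from the reactant at its lowest located minimum, by 2.2 kcal/mol. Then, in electronic energy in the gas phase, the change from B3LYP-D3(BJ)/def2-SVP to ωB97X-D/def2-SVP//B3LYP-D3(BJ)/def2-SVP raises the barrier, counted from the reactant at its lowest located minimum, by 5.5 kcal/mol.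

That leaves where the step ends up, the diene `C=C/C(=C/C)COC` and dinitrogen, `N#N`. The calculation closes the path with a reaction energy in electronic energy between the minima at the two ends of the path at ωB97M-V/def2-TZVP//B3LYP-D3(BJ)/def2-SVP in the gas phase that comes to -33.2 kcal/mol. The level of the geometry offers a reaction energy in electronic energy between the minima at the two ends of the path at B3LYP-D3(BJ)/def2-SVP in the gas phase that comes to -29.1 kcal/mol. The remaining figure is a reaction energy in electronic energy between the separate, relaxed molecules of the two sides at ωB97M-V/def2-TZVP//B3LYP-D3(BJ)/def2-SVP in the gas phase that comes to -34.8 kcal/mol. The blind forecast of -52.0 kcal/mol for the reaction energy in electronic energy between the separate, relaxed molecules of the two sides at ωB97M-V/def2-TZVP//B3LYP-D3(BJ)/def2-SVP in the gas phase lies 17.2 kcal/mol under the calculated value.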